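`c1ccc(/[CH:3]=[CH:2]/[O:7][CH2:5][C:6]#[CH:9])cc1>>c1ccc([C@H:3]([CH:9]=[C:6]=[CH2:5])[CH:2]=[O:7])cc1`

`CCOC(=O)/[CH:3]=[CH:2]/[O:7][CH2:5][C:6]#[CH:9]>>CCOC(=O)[C@H:3]([CH:9]=[C:6]=[CH2:5])[CH:2]=[O:7]`

The pair shown is made of two reactions of a single class: from left to right as drawn, a propargyl Claisen-type [3,3]-sigmatropic rearrangement to an allene each time.

Same in both members: the six labelled atoms in a row, C3, C2, O7, C5, C6, C9. So I can write the bond changes once for the phenyl member and the ethoxycarbonyl member. Left-hand side: C3 and C2 share a double bond, C2 carries O7, and O7 carries the methylene carbon C5. C5 is joined to C6, and C6 and C9 share a triple bond, with C9 the terminal alkyne carbon. Right-hand side: C3 carries an aldehyde carbon, C2, and one end of an allene, C9, with C6 in the middle and C5 at the far end.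

Bond changes: C3-C9 is the new bond, and O7-C5 is lost. C2-O7 rises to a double bond, C3-C2 drops to a single bond, and C5-C6 rises to a double bond. C6-C9 is triple on the left and double on the right.

The one group that differs stands on C3: a phenyl group, bonded through a ring carbon, in the phenyl member, and an ethoxycarbonyl group, bonded through its carbonyl carbon, in the ethoxycarbonyl member. Note for later: on both sides it sits directly on an atom whose bonds change. On the left, C3 is one end of the double bond to C2. On the right, C3 holds the new bond to C9.

Lower means further towards the negative; at 1.0 kcal/mol or less apart, two reaction energies are too close to call; the reaction energies compared are electronic ones, for the gas phase; a reaction energy is, for both members, the difference between the reactant and the product, each at its lowest located minimum, left-hand side subtracted from right-hand side; the same structures, those optimised at B3LYP-D3(BJ)/def2-SVP, are used at both levels.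

Taken at B3LYP-D3(BJ)/def2-SVP, the reaction energy is -20.4 kcal/mol in the phenyl member's case and -15.9 kcal/mol in the ethoxycarbonyl member's; the phenyl member's reaction energy is the lower of the two, by 4.5 kcal/mol.

The reaction energies at ωB97M-V/def2-TZVP are -20.2 kcal/mol (the phenyl member) and -15.7 kcal/mol (the ethoxycarbonyl member); the two differ by 4.5 kcal/mol, with the phenyl member the lower.

The ethoxycarbonyl member's reaction energy less the phenyl member's equals the energy of an exchange on paper, in which the ethoxycarbonyl member's reaction runs forwards and the phenyl member's backwards.

From B3LYP-D3(BJ)/def2-SVP to ωB97M-V/def2-TZVP, +0.2 kcal/mol is the shift of the phenyl member's reaction energy and +0.2 kcal/mol that of the ethoxycarbonyl member's; the difference is +4.5 kcal/mol both times: unchanged to the tenth.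

For this class the count runs over 79 pairs, which draw on 54 reactions: a pair's difference changes by a median of 0.7 kcal/mol, against 0.8 kcal/mol for a reaction energy alone, both as sizes; in eight pairs out of ten the change is 1.4 kcal/mol or less; of 69 pairs with a lower member at B3LYP-D3(BJ)/def2-SVP, that member is still the lower at ωB97M-V/def2-TZVP in 65, the other one in none, and the call is too close in 4; this pair is part of that count.

For one more pair from the class, carry the difference at B3LYP-D3(BJ)/def2-SVP over unchanged; eight times out of ten the difference at ωB97M-V/def2-TZVP lies within 1.4 kcal/mol of that; the ranking is kept in 65 of 69 ranked pairs; for a single reaction energy the median shift is 0.8 kcal/mol, above the difference's 0.7 kcal/mol yet under two times that; the counts compare one setting with the other and give no verdict on either level.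

The rule holds exactly here: the difference is the same to the tenth at both settings; and the phenyl member keeps the lower reaction energy from B3LYP-D3(BJ)/def2-SVP to ωB97M-V/def2-TZVP.

How often such an estimate holds was counted on some computed cases of the class; for further cases it may hold less often.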